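`CN(C)C(=O)[C:4]#[C:2][CH2:6][O:3][CH:7]=[CH2:8]`

Six atoms carry all the change in this rearrangement: C4, C2, C6, O3, C7 and C8, and at the saddle point these reacting atoms form a ring of six. The starting material is `CN(C)C(=O)[C:4]#[C:2][CH2:6][O:3][CH:7]=[CH2:8]`, a vinyl ether whose oxygen O3 is tied through the methylene C6 to an alkyne, and the alkyne carbon C4 bears the dimethylamide group. The product is `CN(C)C(=O)[C:4]([CH2:8][CH:7]=[O:3])=[C:2]=[CH2:6]`. Reading one drawing against the other, C8-C4 forms and O3-C6 breaks. Around them, C7-O3 rises to a double bond, which gives the aldehyde, and C8-C7 drops to a single bond. C6-C2 rises to a double bond, and C2-C4 goes from the triple bond of the alkyne to a double bond, which leaves an allene running from C4 through C2 to C6.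

How high is the barrier for this reshuffle, and how does the number depend on the level at which the energy is taken? Before any energy, the convention: the level is B3LYP-D3(BJ)/def2-SVP in the gas phase and the energies are given in electronic energy, unless something else is named; a barrier is counted from the reactant at its lowest located minimum. The saddle point and the minima on both sides were optimised at that level, and every other level is a single point on those structures.

The shifts come ahead of the barriers, taken level by level. With the same functional and another basis set, set against B3LYP-D3(BJ)/def2-SVP, B3LYP-D3(BJ)/6-31G(d)//B3LYP-D3(BJ)/def2-SVP lowers the barrier, counted from the reactant at its lowest located minimum, by 2.6 kcal/mol, both in electronic energy in the gas phase. Next, set against B3LYP-D3(BJ)/def2-SVP, PBE0-D3(BJ)/def2-SVP//B3LYP-D3(BJ)/def2-SVP raises the barrier, counted from the reactant at its lowest located minimum, by 1.9 kcal/mol, both in electronic energy in the gas phase. Three levels remain, all with one functional in common. For the one with the Pople basis set, set against B3LYP-D3(BJ)/def2-SVP, ωB97X-D/6-311+G(d,p)//B3LYP-D3(BJ)/def2-SVP raises the barrier, counted from the reactant at its lowest located minimum, by 4.2 kcal/mol, both in electronic energy in the gas phase. Then, set against B3LYP-D3(BJ)/def2-SVP, ωB97X-D/def2-SVP//B3LYP-D3(BJ)/def2-SVP raises the barrier, counted from the reactant at its lowest located minimum, by 6.2 kcal/mol, both in electronic energy in the gas phase. Finally, set against B3LYP-D3(BJ)/def2-SVP, ωB97X-D/def2-TZVP//B3LYP-D3(BJ)/def2-SVP raises the barrier, counted from the reactant at its lowest located minimum, by 5.3 kcal/mol, both in electronic energy in the gas phase.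

What barrier does a chemist then quote for this step? In the calculation, with the saddle point and the minima on both sides kept as optimised at B3LYP-D3(BJ)/def2-SVP, the barrier in electronic energy above the reactant at its lowest located minimum in the gas phase comes to 29.0 kcal/mol at B3LYP-D3(BJ)/def2-SVP, 26.4 kcal/mol at B3LYP-D3(BJ)/6-31G(d), 31.0 kcal/mol at PBE0-D3(BJ)/def2-SVP, 33.2 kcal/mol at ωB97X-D/6-311+G(d,p), 35.2 kcal/mol at ωB97X-D/def2-SVP and 34.3 kcal/mol at ωB97X-D/def2-TZVP.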